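The labelled drawing of the step, `C[C:1]#[N+:7][CH-:10]/[C:6](C)=[C:5](/c1c(F)c(F)c(F)c(F)c1F)[CH3:8]>>C/[CH:1]=[N:7]/[CH:10]=[C:6](/C)[C:5](c1c(F)c(F)c(F)c(F)c1F)=[CH2:8]`, places a methyl group, C8, on C5, and the same carbon also carries a pentafluorophenyl ring. C5 is double-bonded to C6, which bears another methyl group and is joined to C10, the carbon with the formal negative charge. C10 is bonded to N7, the atom with the formal positive charge, and N7 leads on to the nitrile carbon C1, which carries a methyl group of its own.

As drawn, from left to right, this step is a [1,6] shift of hydrogen from a methyl group, cis to the dipole on the far carbon of the vinyl group, to the nitrile carbon of a C-vinyl nitrile ylide, giving a 2-azatriene.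

Read from the two drawings, the H8-C8 bond breaks and the H8-C1 bond forms. The chain between these two carbons is redrawn in the same step: C8-C5 rises to a double bond, C5-C6 drops to a single bond, C6-C10 rises to a double bond, and C1-N7 drops from a triple to a double bond. Several questions stay open at this stage. How long are the two bonds to H8 at the transition state? How far has each one come, and where does that structure lie between reactant and product? What happens along the chain, and what charge does H8 carry as it moves?

The optimised transition state, with a single imaginary frequency of 1029i cm-1, has H8-C1 at 1.43 Å and H8-C8 at 1.30 Å at the transition state. For comparison, the ends of the path have H8-C8 measuring 1.11 Å at the reactant end of the path and H8-C1 measuring 1.11 Å at the product end of the path.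

How far has each bond come when judged by its bond order? The bond orders are of Wiberg's kind, in the IAO basis and the charges are IAO charges, at B3LYP-D3(BJ)/def2-SVP. In these terms, H8-C1 stands at 41% of its change in bond order at the transition state, and H8-C8 stands at 43% of its change in bond order. H8-C8 and H8-C1 are about equally far along at the transition state, with a synchronicity of 0.98 at the transition state. This is a central transition state, and the path has a single stage.

Along the carbon chain, the same structure has a C8-C5 bond order of 1.24 at the transition state, a C5-C6 bond order of 1.44 and a C6-C10 bond order of 1.31. The link from C10 to nitrogen shows an N7-C10 bond order of 1.38.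

As for the migrating atom, the calculation has H8 with a charge of 0.13 e at the reactant end of the path and H8 with a charge of 0.12 e at the transition state.

How high is the climb to this structure, and where does the step end? The level is ωB97M-V/def2-TZVP//B3LYP-D3(BJ)/def2-SVP in the gas phase, the energies are given in electronic energy and a barrier is counted from the reactant at its lowest located minimum, unless something else is named. The step has a barrier that comes to 14.7 kcal/mol in electronic energy above the reactant at its lowest located minimum at ωB97M-V/def2-TZVP//B3LYP-D3(BJ)/def2-SVP in the gas phase. Its endpoint comes with a -26.5 kcal/mol reaction energy in electronic energy between the reactant and the product, each at its lowest located minimum at ωB97M-V/def2-TZVP//B3LYP-D3(BJ)/def2-SVP in the gas phase.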